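`CC[N:3]=[N+:8]=[N-:4].COC[C:6]#[CH:5]`

The ring in which the bonds change has five atoms, N3, N8, N4, C6 and C5, in the reaction as drawn: `CC[N:3]=[N+:8]=[N-:4].COC[C:6]#[CH:5]>>CC[n:3]1[n:8][n:4][c:6](COC)[cH:5]1`. As drawn, from left to right, this step is a 1,3-dipolar cycloaddition of an azide to an alkyne. The ethyl group stays on N3, the methoxymethyl group stays on C6, and C5 keeps its hydrogen. Two new bonds close the ring: N3-C5 and N4-C6.

Note to self: one saddle point joins these two ends, and several numbers can go by the name of its barrier. Which kind of energy do I quote? From which zero do I count? How far apart do those choices put the numbers?

Here the level is ωB97M-V/def2-TZVP//B3LYP-D3(BJ)/def2-SVP in the gas phase, energies are told in electronic energy and a barrier is measured from the separated molecules, save where something else is named. On that footing the saddle point has an 18.0 kcal/mol barrier at ωB97M-V/def2-TZVP//B3LYP-D3(BJ)/def2-SVP in the gas phase, in electronic energy, above the separated molecules.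

Now walk through the kinds of energy, one at a time. The next kind brings an 18.7 kcal/mol barrier at ωB97M-V/def2-TZVP//B3LYP-D3(BJ)/def2-SVP in the gas phase, in electronic energy with zero-point energy, above the separated molecules. Going from electronic energy to electronic energy with zero-point energy at B3LYP-D3(BJ)/def2-SVP in the gas phase moves the barrier, counted from the separated molecules, by 0.7 kcal/mol: the two values count as about the same.

The enthalpy of activation is the heat that goes in at constant pressure on the way from the reactants to the transition state. For this step the calculation has an 18.3 kcal/mol barrier at ωB97M-V/def2-TZVP//B3LYP-D3(BJ)/def2-SVP in the gas phase, in enthalpy, above the separated molecules.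

Free energy is the next stop, and there the saddle point has a 30.4 kcal/mol barrier at ωB97M-V/def2-TZVP//B3LYP-D3(BJ)/def2-SVP in the gas phase, in free energy (harmonic, 1 atm), above the separated molecules. Going from electronic energy to free energy (harmonic, 1 atm) at B3LYP-D3(BJ)/def2-SVP in the gas phase raises the barrier, counted from the separated molecules, by 12.4 kcal/mol. The treatment of the low modes is another switch, and it brings a 31.3 kcal/mol barrier at ωB97M-V/def2-TZVP//B3LYP-D3(BJ)/def2-SVP in the gas phase, in free energy (low modes after Grimme, 1 atm), above the separated molecules. The standard state is the final switch, with a 28.5 kcal/mol barrier at ωB97M-V/def2-TZVP//B3LYP-D3(BJ)/def2-SVP in the gas phase, in free energy (harmonic, 1 M), above the separated molecules on the harmonic side. Beside it stands a 29.4 kcal/mol barrier at ωB97M-V/def2-TZVP//B3LYP-D3(BJ)/def2-SVP in the gas phase, in free energy (low modes after Grimme, 1 M), above the separated molecules.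

Every number so far counts from the separated molecules. The two partners also form a complex at the reactant end of the path, and that minimum is a starting point of its own. The saddle point then has a 21.2 kcal/mol barrier at ωB97M-V/def2-TZVP//B3LYP-D3(BJ)/def2-SVP in the gas phase, in electronic energy, above the complex of the two partners. The free-energy side of this count shows a 23.1 kcal/mol barrier at ωB97M-V/def2-TZVP//B3LYP-D3(BJ)/def2-SVP in the gas phase, in free energy (low modes after Grimme, 1 atm), above the complex of the two partners.

How far apart do the two zeros lie? Counted from the complex of the two partners the barrier in electronic energy at B3LYP-D3(BJ)/def2-SVP in the gas phase is 4.4 kcal/mol higher than counted from the separated molecules. Keep basis-set superposition in mind: with a double-zeta basis, partners that sit close use each other's basis functions, so the complex and the saddle point both come out a few kcal/mol too low relative to the separated molecules.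

Now the far end of the path. The step has a -73.7 kcal/mol reaction energy at ωB97M-V/def2-TZVP//B3LYP-D3(BJ)/def2-SVP in the gas phase, in electronic energy, between the minima at the two ends of the path. The path shows a -72.5 kcal/mol reaction energy at B3LYP-D3(BJ)/def2-SVP in the gas phase, in electronic energy, between the minima at the two ends of the path.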